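`N#CC[C:7]1=[CH:6][CH2:5][CH2:9]1>>N#CC[C:7]([CH:6]=[CH2:5])=[CH2:9]`

`N#Cc1cccc([C:7]2=[CH:6][CH2:5][CH2:9]2)c1>>N#Cc1cccc([C:7]([CH:6]=[CH2:5])=[CH2:9])c1`

The two reactions drawn here belong to one class: read from left to right, each is an electrocyclic ring opening of a cyclobutene.

The single change between the two structures is the group on C7: a cyanomethyl group in the cyanomethyl member, a 3-cyanophenyl group in the 3-cyanophenyl member. In the cyanomethyl member, a methylene carbon joins C7 to the cyano group. In the 3-cyanophenyl member, a benzene ring is bonded directly to C7, and its cyano group stands meta to the ring carbon bonded to C7.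

Each reactant is a cyclobutene: a ring of four carbons with one double bond. Round the ring, C7 is double-bonded to C6, C6 is bonded to C5, C5 to C9, and C9 back to C7. C5 and C9 are methylene carbons, and C6 carries one hydrogen.

The bond changes are the same in both members. C5-C9 breaks. No unbonded atom pair becomes bonded. C5-C6 rises to a double bond. C7-C9 rises to a double bond. C6-C7 drops to a single bond.

The changed group sits on C7, an atom of the ring double bond, directly bonded to C9, one end of the breaking bond.

Each product is an open-chain diene with the carbon chain C5, C6, C7, C9, and the group stays on C7, an inner carbon of that chain.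

Gaps of 1.0 kcal/mol or less are left uncalled; all barriers here are electronic energies in the gas phase; the two barriers have the same kind of zero: the reactant at its lowest located minimum; the geometries come from B3LYP-D3(BJ)/def2-SVP for both levels.

At B3LYP-D3(BJ)/def2-SVP the barrier is 36.5 kcal/mol for the cyanomethyl member and 35.4 kcal/mol for the 3-cyanophenyl member; the gap is 1.1 kcal/mol, and the lower barrier is the 3-cyanophenyl member's.

At B3LYP-D3(BJ)/def2-TZVP the calculation gives 34.2 kcal/mol for the cyanomethyl member and 33.2 kcal/mol for the 3-cyanophenyl member: the two lie 1.0 kcal/mol apart, too close to call.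

Set against B3LYP-D3(BJ)/def2-SVP, B3LYP-D3(BJ)/def2-TZVP moves the cyanomethyl member's barrier by -2.3 kcal/mol and the 3-cyanophenyl member's by -2.2 kcal/mol; taken as the 3-cyanophenyl member's barrier less the cyanomethyl member's, the gap is -1.1 kcal/mol at B3LYP-D3(BJ)/def2-SVP and -1.0 kcal/mol at B3LYP-D3(BJ)/def2-TZVP, a move of 0.1 kcal/mol.

With 177 pairs of 120 reactions of this class counted, a gap moves by 0.1 kcal/mol in the median where a barrier moves by 2.2 kcal/mol (sizes alone), and by 0.4 kcal/mol or less in eight pairs of ten; the order that is called at B3LYP-D3(BJ)/def2-SVP, in 110 pairs, stands at B3LYP-D3(BJ)/def2-TZVP in 98, is turned round in none and is too close to call in 12; this pair is among those counted.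

Turning to a further pair of the class, the gap at B3LYP-D3(BJ)/def2-TZVP is estimated as the gap at B3LYP-D3(BJ)/def2-SVP, plus or minus 0.4 kcal/mol in eight cases of ten; a barrier by itself moves by 2.2 kcal/mol in the median, at least twice as far as a gap (0.1 kcal/mol); these numbers leave aside how near either level comes to the truth.

This pair's gap moves by 0.1 kcal/mol, within the allowance of 0.4 kcal/mol; and the order that is called at B3LYP-D3(BJ)/def2-SVP cannot be called at B3LYP-D3(BJ)/def2-TZVP.

How often such an estimate holds was counted on some computed cases of the class; for further cases it may hold less often.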